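`C[Si](C)(C)[C-:7]([CH:9]=[CH2:3])[N+:2](C)=[CH2:1]>>C[Si](C)(C)[C:7]1=[CH:9][CH2:3][CH2:1][N:2]1C`

`COc1ccc([C-:7]([CH:9]=[CH2:3])[N+:2](C)=[CH2:1])cc1>>COc1ccc([C:7]2=[CH:9][CH2:3][CH2:1][N:2]2C)cc1`

As drawn, from left to right, either reaction is a 1,5-electrocyclisation of a C-vinyl azomethine ylide.

The two reactants differ at a single position: C7 carries a trimethylsilyl group in the trimethylsilyl member and a 4-methoxyphenyl group in the 4-methoxyphenyl member. Everything else in the two drawings is identical. Each reactant is an open chain of five atoms: C3, C9, C7, N2 and C1. C3 and C9 make up a vinyl group on C7, with C9 attached to C7 and C3 as the terminal methylene carbon. C7 bears the formal negative charge and is bonded to N2, which bears the formal positive charge, carries a methyl group and is double-bonded to the methylene carbon C1. In both reactions the new bond C1-C3 forms between the two chain ends, and no bond breaks. N2-C1 drops to a single bond, C9-C3 drops to a single bond, and C7-C9 rises to a double bond. The changed group sits on C7, the middle atom of the chain, which is neither end of C1-C3: N2 stands between C7 and C1, and C9 stands between C7 and C3. Each product is a neutral five-membered ring with one nitrogen atom and one carbon-carbon double bond. N2 keeps its methyl group, and C7, now bonded to N2 and C9 in the ring, keeps the changed group.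

All barriers here are electronic energies from one level, B3LYP-D3(BJ)/def2-SVP; one set of geometries, from the gas phase, serves both media; a barrier means, for both members, the height above the reactant at its lowest located minimum; two barriers that lie 1.0 kcal/mol or less apart count as too close to call.

The trimethylsilyl member comes to a barrier of 9.2 kcal/mol in the gas phase, the 4-methoxyphenyl member to one of 10.5 kcal/mol; between the two lies a gap of 1.3 kcal/mol, the trimethylsilyl member being the lower.

In a conductor-like polarizable continuum model of toluene the calculation gives 9.6 kcal/mol for the trimethylsilyl member and 10.3 kcal/mol for the 4-methoxyphenyl member: the two lie 0.7 kcal/mol apart, too close to call.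

The trimethylsilyl member's barrier moves by +0.4 kcal/mol from the gas phase to the conductor-like model of toluene, the 4-methoxyphenyl member's by -0.2 kcal/mol; the 4-methoxyphenyl member's barrier less the trimethylsilyl member's makes a gap of +1.3 kcal/mol before the change and of +0.7 kcal/mol after, a move of 0.6 kcal/mol.

Taking the counted pairs of the class together, 141 pairs of 99 reactions, 0.2 kcal/mol is the median size of a barrier's move and 0.2 kcal/mol that of a gap's; eight of ten gaps move by 0.5 kcal/mol or less; among the 72 pairs with a called gap in the gas phase the order is the same in the conductor-like model of toluene for 62, the other way round for none and too close to call for 10; this pair is among those counted.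

For a further pair of this class, take the gap in the gas phase as the estimate of the gap in the conductor-like model of toluene, usually to within 0.5 kcal/mol; a barrier by itself moves by 0.2 kcal/mol in the median, no further than a gap (0.2 kcal/mol); the 0.5 kcal/mol comes from the spread of the gaps' moves and says nothing of the error of the continuum model.

This pair's own move of the gap, 0.6 kcal/mol, lies beyond the 0.5 kcal/mol that covers eight cases of ten; the trimethylsilyl member has the lower barrier in the gas phase; in the conductor-like model of toluene the two are too close to call.

How often such an estimate holds was counted on some computed cases of the class; for further cases it may hold less often.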